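`O=[c:6]1[o:3][c:8](-c2ccc(OC(F)(F)F)cc2)[n:2][s:7]1`

The ring of the reactant has five atoms: C6, O3, C8, N2 and S7. C6 carries an exocyclic carbonyl oxygen and sits between O3 and S7. C8 sits between O3 and N2 and bears a benzene ring, whose para position holds a trifluoromethoxy group. N2 and S7 are joined directly.

What does the step do to this ring? The reaction as drawn is `O=[c:6]1[o:3][c:8](-c2ccc(OC(F)(F)F)cc2)[n:2][s:7]1>>O=[C:6]=[O:3].FC(F)(F)Oc1ccc([C:8]#[N+:2][S-:7])cc1`. In it, C8-O3 breaks and S7-C6 breaks. C6 leaves with O3 and the carbonyl oxygen, while C8, N2 and S7 stay on the benzene ring as a chain of three atoms. As drawn, from left to right, this step is a loss of carbon dioxide from a 1,3,4-oxathiazol-2-one to a nitrile sulfide.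

How high should the climb be, judged from the structures alone? The forecaster reasoned that the ring carries some delocalization through nitrogen and sulfur. It reasoned that both breaking bonds are fairly strong. Against that, the growing carbon dioxide should ease the transition state. Sulfur should tolerate a partial negative charge on S7. The forecaster judged the para substituent close to neutral, and it expected only a small effect relative to a plain phenyl ring.

And the energy balance of the whole step? Carbon dioxide should be very stable. The forecaster reasoned that the nitrile sulfide is a high-energy dipole with a weak nitrogen-sulfur bond. The reactant ring would keep some stabilization on its side. The forecaster argued that the entropic gain of fragmentation does not enter electronic energy, and it concluded that the step should be uphill.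

How high is the barrier, then? Energies are given in electronic energy at ωB97M-V/def2-TZVP//B3LYP-D3(BJ)/def2-SVP in the gas phase, unless something else is named, and a barrier is counted from the reactant at its lowest located minimum. The calculation arrives at a barrier of 42.1 kcal/mol in electronic energy above the reactant at its lowest located minimum at ωB97M-V/def2-TZVP//B3LYP-D3(BJ)/def2-SVP in the gas phase. The blind forecast of 36.0 kcal/mol for the barrier in electronic energy above the reactant at its lowest located minimum at ωB97M-V/def2-TZVP//B3LYP-D3(BJ)/def2-SVP in the gas phase came out 6.1 kcal/mol too low.

What do other levels give for the same saddle point? On the geometries optimised at B3LYP-D3(BJ)/def2-SVP, the saddle point's and those of the minima on both sides, the barrier in electronic energy above the reactant at its lowest located minimum in the gas phase comes to 34.4 kcal/mol at B3LYP-D3(BJ)/def2-SVP, 38.9 kcal/mol at M06-2X/6-311+G(d,p), 41.9 kcal/mol at M06-2X/6-31G(d), 41.1 kcal/mol at ωB97X-D/def2-SVP and 42.1 kcal/mol at ωB97M-V/def2-TZVP. Three of them can be held against the level of the geometries. Here going from B3LYP-D3(BJ)/def2-SVP to M06-2X/6-311+G(d,p)//B3LYP-D3(BJ)/def2-SVP, in electronic energy in the gas phase, raises the barrier, counted from the reactant at its lowest located minimum, by 4.5 kcal/mol. Then going from B3LYP-D3(BJ)/def2-SVP to M06-2X/6-31G(d)//B3LYP-D3(BJ)/def2-SVP, in electronic energy in the gas phase, raises the barrier, counted from the reactant at its lowest located minimum, by 7.5 kcal/mol. And going from B3LYP-D3(BJ)/def2-SVP to ωB97X-D/def2-SVP//B3LYP-D3(BJ)/def2-SVP, in electronic energy in the gas phase, raises the barrier, counted from the reactant at its lowest located minimum, by 6.7 kcal/mol.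

What does a surrounding continuum do to the barrier? Going from the gas phase to a conductor-like polarizable continuum model of acetonitrile at B3LYP-D3(BJ)/def2-SVP, in electronic energy, lowers the barrier, counted from the reactant at its lowest located minimum, by 1.3 kcal/mol. With the second model of that solvent, going from the gas phase to the SMD (solvation model based on density) continuum model of acetonitrile at B3LYP-D3(BJ)/def2-SVP, in electronic energy, lowers the barrier, counted from the reactant at its lowest located minimum, by 1.7 kcal/mol. Turning to the other solvent, going from the gas phase to a conductor-like polarizable continuum model of toluene at B3LYP-D3(BJ)/def2-SVP, in electronic energy, moves the barrier, counted from the reactant at its lowest located minimum, by 0.6 kcal/mol, which counts as about the same. Its second model completes the set: going from the gas phase to the SMD (solvation model based on density) continuum model of toluene at B3LYP-D3(BJ)/def2-SVP, in electronic energy, moves the barrier, counted from the reactant at its lowest located minimum, by 0.9 kcal/mol, which counts as about the same.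

Where does the step lead? The path closes with a reaction energy in electronic energy between the minima at the two ends of the path at ωB97M-V/def2-TZVP//B3LYP-D3(BJ)/def2-SVP in the gas phase that comes to 17.9 kcal/mol. The calculation also holds a reaction energy in electronic energy between the minima at the two ends of the path at B3LYP-D3(BJ)/def2-SVP in the gas phase that comes to 8.9 kcal/mol. The step ends on a reaction energy in electronic energy between the separate, relaxed molecules of the two sides at ωB97M-V/def2-TZVP//B3LYP-D3(BJ)/def2-SVP in the gas phase that comes to 22.4 kcal/mol. The blind forecast of 8.0 kcal/mol for the reaction energy in electronic energy between the separate, relaxed molecules of the two sides at ωB97M-V/def2-TZVP//B3LYP-D3(BJ)/def2-SVP in the gas phase came out 14.4 kcal/mol too low.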